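Study notes on one step: `CC(=O)[C:6](=[CH2:5])[CH2:7][S@@:9](C)=[O:4]>>CC(=O)[C:6]([CH2:5][O:4][S:9]C)=[CH2:7]`.

Seeing these structures, the forecaster thought that the making of one bond and the breaking of another would be coupled through the shifting pi system.

What the drawing itself gives: on the left, S9 carries a methyl group and the doubly bonded O4, and it is joined to C7. C7 is bonded to C6, which bears the acetyl group and the terminal methylene C5. On the right, O4 is bonded to C5 and S9 hangs from O4. So C5-O4 forms, C7-S9 breaks, C5-C6 drops to a single bond, C6-C7 rises to a double bond and S9-O4 drops to a single bond.

The forecaster pictured C5, C6, C7, S9 and O4 as a ring of five atoms at the transition state. It reasoned that no charge build-up would need stabilising. It expected the barrier to be set mostly by the small ring and by the cost of partly breaking a fairly weak carbon-sulfur bond. It reasoned that the acetyl group on C6 would conjugate with the alkene on both sides and would not bias the energy balance strongly. It concluded that the step should be roughly balanced in energy. The forecaster expected a central transition state from such a step. C5-O4 should still be long there, and C7-S9 should be stretched past its normal length. Both partial bonds should be comparably advanced. It guessed one figure for the barrier and one length for each of those two bonds.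

As drawn, from left to right, this step is a [2,3]-sigmatropic rearrangement of an allylic sulfoxide or selenoxide (the Mislow-Evans type).

Now the calculation, starting at the saddle point. The optimised structure has a single imaginary frequency of 289i cm-1, with the reacting atoms in a ring of five atoms. Along the path the bonds change in one stage.

Next, the motion across the saddle. C5-O4 makes up 68% of the stretching of the two forming and breaking bonds in the imaginary mode, and C7-S9 makes up 32% of the stretching of the two forming and breaking bonds in the imaginary mode.

On to the forming bond. The product carries a C5-O4 distance of 1.43 Å at the product end of the path, and the saddle structure shows a C5-O4 distance of 2.00 Å at the transition state. The forecast of 2.05 Å for C5-O4 turned out 0.05 Å too long, which counts as a hit.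

Then the bond on the sulfur side. The reactant carries a C7-S9 distance of 1.87 Å at the reactant end of the path, and the saddle structure shows a C7-S9 distance of 2.39 Å at the transition state. The forecast of 2.35 Å for C7-S9 turned out 0.04 Å too short, which counts as a hit.

Bond orders and charges come next. By bond order is meant the Wiberg bond order in the IAO basis, by charge the IAO charge, at B3LYP-D3(BJ)/def2-SVP. The saddle structure has C5-O4 with a bond order of 0.40 at the transition state and C7-S9 with a bond order of 0.42. Elsewhere in the ring it has C6-C7 with a bond order of 1.37, C5-C6 with a bond order of 1.41 and S9-O4 with a bond order of 1.14.

For the charges, take the sulfur and the oxygen. Sulfur goes from a charge of 1.04 e on S9 at the reactant end of the path to a charge of 0.70 e on S9 at the transition state. Oxygen goes from a charge of -0.88 e on O4 at the reactant end of the path to a charge of -0.68 e on O4 at the transition state.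

That leaves the look of the transition state. C5-O4 has covered 41% of the way to its product bond order, and C7-S9 has covered 49% of the way to its product bond order. The two forming and breaking bonds have made 45% of their change in bond order on average. The same structure has a synchronicity of 0.91 at the transition state. The blind forecast that the transition state would be central holds: this is a central transition state.

Now the energies. Unless something else is named, an energy here is a free energy (low modes after Grimme, 1 atm) at ωB97M-V/def2-TZVP on geometries from B3LYP-D3(BJ)/def2-SVP in the gas phase and a barrier is counted from the reactant at its lowest located minimum. For the overall step the calculation gives a 0.4 kcal/mol reaction energy at ωB97M-V/def2-TZVP//B3LYP-D3(BJ)/def2-SVP in the gas phase, in free energy (low modes after Grimme, 1 atm), between the reactant and the product, each at its lowest located minimum.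

Continuum media come up briefly. At B3LYP-D3(BJ)/def2-SVP, in electronic energy, the SMD (solvation model based on density) continuum model of acetonitrile in place of the gas phase moves the barrier, counted from the reactant at its lowest located minimum, by 0.3 kcal/mol: the two values count as about the same. At B3LYP-D3(BJ)/def2-SVP, in electronic energy, the SMD (solvation model based on density) continuum model of toluene in place of the gas phase moves the barrier, counted from the reactant at its lowest located minimum, by 0.6 kcal/mol: the two values count as about the same.

Last comes the height of the climb. Keeping the structures of the saddle point and of the minima on both sides as B3LYP-D3(BJ)/def2-SVP gave them, the barrier in free energy (low modes after Grimme, 1 atm) above the reactant at its lowest located minimum in the gas phase is 12.8 kcal/mol at B3LYP-D3(BJ)/def2-SVP, 13.4 kcal/mol at B3LYP/6-31G(d), 18.4 kcal/mol at M06-2X/6-311+G(d,p), 14.9 kcal/mol at PBE0-D3(BJ)/def2-SVP and 23.3 kcal/mol at ωB97M-V/def2-TZVP. The blind forecast of 23.0 kcal/mol for the barrier in free energy (low modes after Grimme, 1 atm) above the reactant at its lowest located minimum at ωB97M-V/def2-TZVP//B3LYP-D3(BJ)/def2-SVP in the gas phase turned out 0.3 kcal/mol too low, which counts as a hit.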